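The forecaster could see the two structures, the bonds that change, the level, the medium and what was asked. No number of the calculation could reach it. So start where it started, with the step as drawn: `Cl/[CH:1]=[CH:7]/[CH:3]=[O:9].CCO[CH:8]=[C:6](C)C>>CCO[C@@H:8]1[O:9][CH:3]=[CH:7][C@@H:1](Cl)[C:6]1(C)C`.

As drawn, from left to right, this step is a hetero-Diels-Alder reaction of a heterodiene with an alkene.

Partner A is `[O:9]=[CH:3]/[CH:7]=[CH:1]/Cl`, which bears C1, C3, C7 and O9, and partner B is `CCO[CH:8]=[C:6](C)C`, which bears C6 and C8.

Reading the drawing atom by atom: C1 carries the chlorine and is doubly bonded to C7, C7 is joined to C3, and C3 is the aldehyde carbon with its double bond to O9. On the other molecule, C8 carries the ethoxy group and is doubly bonded to C6, and C6 carries two methyl groups. Two bonds form, C1-C6 and O9-C8, and a six-membered ring closes through O9, C3, C7, C1, C6 and C8. In the product, C3-O9 has dropped to a single bond, C7-C3 has risen to a double bond, and C1-C7 and C6-C8 have each dropped to a single bond.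

The forecaster reasoned that C1 would be electron-poor, with the carbonyl pulling density away and the chlorine adding inductive withdrawal. It reasoned that the ethoxy group would push density onto C6. The forecaster concluded that this polar matching would pair C1 with C6 and leave O9 to capture C8. A strongly asynchronous transition state was expected, with C1-C6 well advanced and O9-C8 still lagging and clearly the longer of the two. The forecaster thought the two methyl groups on C6 would lengthen C1-C6 a little and raise the barrier somewhat. The forecaster expected a moderate electronic barrier from this pairing of partners. A large entropic cost should come on top of that barrier, since two molecules combine into one. The forecaster concluded that the transition state would lie early, with both forming bonds still long and the ring still open.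

Now to the calculation, starting from the saddle point itself, which has a single imaginary frequency of 423i cm-1. The carbon-carbon contact comes out as C1-C6 at 2.06 Å at the transition state.

The forecast of 2.12 Å for C1-C6 was 0.06 Å too long, which counts as a hit.

The carbon-oxygen contact comes out as O9-C8 at 2.23 Å.

The forecast of 2.75 Å for O9-C8 was 0.52 Å too long.

For scale, the closed ring has C1-C6 at 1.55 Å at the product end of the path and O9-C8 at 1.43 Å.

Lengths alone leave open how far each bond has come, so bond orders are the next thing to look at. Charges are IAO charges and bond orders are Wiberg bond orders in the IAO basis, at B3LYP-D3(BJ)/def2-SVP. The saddle point has C1-C6 with a bond order of 0.48 at the transition state and O9-C8 with a bond order of 0.22. C1-C6 has covered 49% of the way to its product bond order, and O9-C8 has covered 24% of the way to its product bond order. The two forming bonds have made 37% of their change in bond order on average.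

The blind forecast that the transition state would be early holds: the saddle point is early.

What about the motion across the saddle point? Of the stretching of the two forming bonds in the imaginary mode, C1-C6 makes up 76%. Overall the saddle point has a synchronicity of 0.66 at the transition state, and the path runs in one stage. Inside the old frame of partner A there are C7-C3 with a bond order of 1.39 at the transition state, C1-C7 with a bond order of 1.33 and C3-O9 with a bond order of 1.50. The old double bond of partner B stands at C6-C8 with a bond order of 1.30.

What do the frontier orbitals of the separated partners look like? Partner B has the HOMO of partner B at -5.6 eV at B3LYP-D3(BJ)/def2-SVP and the LUMO of partner B at 1.0 eV at B3LYP-D3(BJ)/def2-SVP. Partner A has the HOMO of partner A at -7.3 eV at B3LYP-D3(BJ)/def2-SVP and the LUMO of partner A at -2.3 eV at B3LYP-D3(BJ)/def2-SVP. The gap from the HOMO of partner B to the LUMO of partner A at B3LYP-D3(BJ)/def2-SVP, 3.4 eV, is smaller than the gap from the HOMO of partner A to the LUMO of partner B at B3LYP-D3(BJ)/def2-SVP, 8.3 eV. Charge moves across the gap between the molecules: partner B has given up 0.35 e of charge at the transition state, and partner A has taken up 0.35 e of charge at the transition state.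

Now the energies. Energies are given in free energy (harmonic, 1 atm) at ωB97M-V/def2-TZVP//B3LYP-D3(BJ)/def2-SVP in the gas phase and a barrier is counted from the separated molecules, unless something else is named. Splitting the saddle point into its two deformed partners comes next. The electronic distortion energy of partner B at B3LYP-D3(BJ)/def2-SVP in the gas phase, 16.0 kcal/mol, is smaller than that of partner A, 20.3 kcal/mol. The 20.3 kcal/mol of electronic energy to distort partner A, the 16.0 kcal/mol of electronic energy to distort partner B and the electronic interaction energy of -26.7 kcal/mol between them add up to the barrier of 9.6 kcal/mol in electronic energy above the separated molecules at B3LYP-D3(BJ)/def2-SVP in the gas phase.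

A note on the continuum models, which only touch the electronic number: the barrier, counted from the separated molecules, rises by 1.8 kcal/mol on the way from the gas phase into the SMD (solvation model based on density) continuum model of toluene, at B3LYP-D3(BJ)/def2-SVP, in electronic energy. With acetonitrile as the medium, the barrier, counted from the separated molecules, rises by 2.2 kcal/mol on the way from the gas phase into the SMD (solvation model based on density) continuum model of acetonitrile, at B3LYP-D3(BJ)/def2-SVP, in electronic energy.

Over the whole step, from one side of the drawing to the other, the calculation has a -16.5 kcal/mol reaction energy at ωB97M-V/def2-TZVP//B3LYP-D3(BJ)/def2-SVP in the gas phase, in free energy (harmonic, 1 atm), between the separate, relaxed molecules of the two sides.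

Last comes the climb itself. Level after level on the same structures (the saddle point and the minima on both sides, from B3LYP-D3(BJ)/def2-SVP), the barrier in free energy (harmonic, 1 atm) above the separated molecules in the gas phase reads 25.9 kcal/mol at B3LYP-D3(BJ)/def2-SVP, 31.7 kcal/mol at B3LYP-D3(BJ)/def2-TZVP, 30.8 kcal/mol at M06-2X/6-311+G(d,p), 33.0 kcal/mol at ωB97X-D/6-311+G(d,p) and 33.7 kcal/mol at ωB97M-V/def2-TZVP.

The blind forecast of 27.5 kcal/mol for the barrier in free energy (harmonic, 1 atm) above the separated molecules at ωB97M-V/def2-TZVP//B3LYP-D3(BJ)/def2-SVP in the gas phase was 6.2 kcal/mol too low.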